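Student: When somebody quotes the barrier for this azide adding to this alkene, which number is meant?

Let us begin with the structures. The azide `N#CC[N:2]=[N+:1]=[N-:8]` carries a cyanomethyl group on N2, while N8 at the other end bears no substituent. The alkene `CC/[CH:4]=[CH:7]/C` has an ethyl group on C4 and a methyl group on C7, on opposite sides of the double bond. In the product `CC[C@@H:4]1[N:8]=[N:1][N:2](CC#N)[C@H:7]1C` the bonds N2-C7 and N8-C4 are new bonds, and C7-C4 and N2-N1 each drop to a single bond. The reacting atoms N2, N1, N8, C4 and C7 make up a ring of five atoms at the transition state.

What would one expect from this alone? The forecaster reasoned that an alkene with only alkyl groups should get no strong help from either direction of electron demand. It thought the main cost would be the bending of the azide. The cyano group was expected to help only slightly, since the forecaster pictured it as insulated by the methylene. The forecaster concluded that the barrier should lie on the high side for additions of this kind. For the reaction energy, the forecaster argued that two new single bonds replacing two pi bonds should release a good deal of energy, but that a weak nitrogen backbone and neighbouring ring substituents would temper the release.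

Now a convention is needed: energies are given in electronic energy at ωB97M-V/def2-TZVP//B3LYP-D3(BJ)/def2-SVP in the gas phase, unless something else is named, and a barrier is counted from the separated molecules. For this saddle point the calculation finds a barrier in electronic energy above the separated molecules at ωB97M-V/def2-TZVP//B3LYP-D3(BJ)/def2-SVP in the gas phase that comes to 18.6 kcal/mol. On the height of the climb, the blind forecast of 24.0 kcal/mol for the barrier in electronic energy above the separated molecules at ωB97M-V/def2-TZVP//B3LYP-D3(BJ)/def2-SVP in the gas phase came out 5.4 kcal/mol too high. Across the whole step the computed result is a reaction energy in electronic energy between the separate, relaxed molecules of the two sides at ωB97M-V/def2-TZVP//B3LYP-D3(BJ)/def2-SVP in the gas phase that comes to -36.4 kcal/mol. The blind forecast of -25.0 kcal/mol for the reaction energy in electronic energy between the separate, relaxed molecules of the two sides at ωB97M-V/def2-TZVP//B3LYP-D3(BJ)/def2-SVP in the gas phase came out 11.4 kcal/mol too high.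

Your question comes back once the same geometries are taken to other levels: the barrier in electronic energy above the separated molecules in the gas phase, always with the saddle point and the minima on both sides as optimised at B3LYP-D3(BJ)/def2-SVP, comes to 12.0 kcal/mol at B3LYP-D3(BJ)/def2-SVP, 18.3 kcal/mol at B3LYP/6-31G(d), 16.2 kcal/mol at ωB97X-D/def2-SVP and 18.6 kcal/mol at ωB97M-V/def2-TZVP. Taking the geometry's own level as the reference, set against B3LYP-D3(BJ)/def2-SVP, B3LYP/6-31G(d)//B3LYP-D3(BJ)/def2-SVP raises the barrier, counted from the separated molecules, by 6.3 kcal/mol, both in electronic energy in the gas phase. Likewise, set against B3LYP-D3(BJ)/def2-SVP, ωB97X-D/def2-SVP//B3LYP-D3(BJ)/def2-SVP raises the barrier, counted from the separated molecules, by 4.2 kcal/mol, both in electronic energy in the gas phase.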